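Let us put on the board what the forecaster could see, and what not. It had the two structures, the reactant `c1ccc(C[C@H:8]([O:9][CH:5]=[CH2:1])[CH:2]=[CH2:3])cc1` and the product `c1ccc(C/[CH:8]=[CH:2]/[CH2:3][CH2:1][CH:5]=[O:9])cc1`, the changing bonds, the level and the medium. It had no energy, no length and no bond order from any calculation.

We read the drawing ourselves for a moment. O9 links C8 on the allyl side to C5 on the vinyl side. C1 is the methylene end of the vinyl group and C3 is the methylene end of the allyl group. C1-C3 forms and O9-C8 breaks. C5-O9 rises to a double bond, and C8-C2 rises to a double bond as well. C1-C5 drops to a single bond, and C2-C3 drops to a single bond too. C8 also carries the benzyl group. The reacting atoms form a ring of six atoms at the saddle point, and its shape is a chair.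

Now the reasoning of the forecaster. The forecaster pictured a shift around the six atoms in which the sigma bond to oxygen would give way while the new carbon-carbon sigma bond would close. The forecaster reasoned that the making of a strong carbonyl group should pull the reaction toward the product. It reasoned that the benzyl group on C8 should act as an alkyl group on the carbon that lets go of oxygen. Such a group was expected to support some positive character at that carbon, and it was expected to push the breaking bond on somewhat and to stretch the forming bond slightly. The forecaster thought that the same group should take a little off the barrier of the unsubstituted ether. The phenyl ring was expected to count only weakly, since the forecaster judged it to be one carbon removed. From these thoughts the forecaster guessed a barrier, a length for each of the two sigma bonds, and a saddle point that would be central between the two ends in terms of bond order.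

We turn to the optimised geometry, and we begin with the forming bond. The saddle point has a C1-C3 distance of 2.43 Å at the transition state, and the same pair of atoms ends with a C1-C3 distance of 1.55 Å at the product end of the path. The blind forecast of 2.25 Å for C1-C3 at the transition state is 0.18 Å shorter than the calculated value. Next we look at the bond to oxygen. It starts with an O9-C8 distance of 1.43 Å at the reactant end of the path and reaches an O9-C8 distance of 1.95 Å at the transition state. For this length, the forecast of 2.00 Å for O9-C8 is 0.05 Å longer than the calculated value and counts as a hit. The vibration that carries the molecule over the top shows a single imaginary frequency of 382i cm-1, and of the stretching of the two forming and breaking bonds in the imaginary mode, C1-C3 makes up 51%.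

How far have the two sigma bonds come at that point? A word on definitions before we answer: the charges are IAO charges and the bond orders are of Wiberg's kind, in the IAO basis, at B3LYP-D3(BJ)/def2-SVP. We find a bond order of 0.27 for C1-C3 at the transition state and a bond order of 0.41 for O9-C8. In terms of the way covered, C1-C3 has covered 28% of the way to its product bond order, while O9-C8 has covered 56% of the way to its product bond order. Over the pair of them, the two forming and breaking bonds have made 42% of their change in bond order on average. As to where the saddle point lies between the two ends, the blind forecast that the transition state would be central holds: this is a central transition state.

What remains on the board is the height of the climb and the energy of the reaction. Our convention for this: energies are given in electronic energy with zero-point energy at PBE0-D3(BJ)/def2-SVP//B3LYP-D3(BJ)/def2-SVP in the gas phase, unless something else is named, and a barrier is counted from the minimum at the reactant end of the path. From end to end the rearrangement has a -18.4 kcal/mol reaction energy in electronic energy with zero-point energy between the minima at the two ends of the path at PBE0-D3(BJ)/def2-SVP//B3LYP-D3(BJ)/def2-SVP in the gas phase. Other functionals on the same geometries give us a feeling for the spread, with a barrier of 22.5 kcal/mol in electronic energy with zero-point energy above the minimum at the reactant end of the path at B3LYP-D3(BJ)/def2-SVP in the gas phase. At the other side of the set stands a barrier of 28.8 kcal/mol in electronic energy with zero-point energy above the minimum at the reactant end of the path at ωB97M-V/def2-TZVP//B3LYP-D3(BJ)/def2-SVP in the gas phase. At the level that was asked about, the calculation yields a barrier of 25.2 kcal/mol in electronic energy with zero-point energy above the minimum at the reactant end of the path at PBE0-D3(BJ)/def2-SVP//B3LYP-D3(BJ)/def2-SVP in the gas phase. Set against this value, the blind forecast of 26.0 kcal/mol for the barrier in electronic energy with zero-point energy above the minimum at the reactant end of the path at PBE0-D3(BJ)/def2-SVP//B3LYP-D3(BJ)/def2-SVP in the gas phase lies 0.8 kcal/mol over the calculated value and counts as a hit.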